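`CC(=O)[CH:9]=[N+:3]=[N-:8].CCOC(=O)C[C:1]#[CH:6]>>CCOC(=O)C[C:1]1=[CH:6][C@@H:9](C(C)=O)[N:3]=[N:8]1`

`CC(=O)[CH:9]=[N+:3]=[N-:8].c1cc(C[C:1]#[CH:6])co1>>CC(=O)[C@@H:9]1[N:3]=[N:8][C:1](Cc2ccoc2)=[CH:6]1`

Each of the two reactions drawn here, read from left to right, is a 1,3-dipolar cycloaddition of a diazo compound to an alkyne.

Single change between the two drawings: the ethoxycarbonyl member has an ethoxycarbonyl group on the methylene of the alkyne, and the 3-furyl member has a 3-furyl group on that same methylene. The diazo compound is the same molecule in both: C9 carries a hydrogen and an acetyl group and is doubly bonded to N3, and N3 is joined to the terminal N8. The alkyne partner has its triple bond between C6, which carries a hydrogen, and C1, which carries the methylene. Two bonds form in each reaction, C9-C6 and N8-C1, and no bond is drawn as breaking. C9-N3 drops to a single bond, and the C6-C1 triple bond ends up as a double bond. The methylene sits next to C1, an atom that gets a new bond; the changed group hangs on the methylene, one atom removed from C1. Each product is a five-membered ring of C9, N3, N8, C1 and C6 with a nitrogen-nitrogen double bond. C9 keeps its hydrogen and acetyl group, and the methylene with the changed group stays on C1.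

Gaps of 1.0 kcal/mol or less are left uncalled; one set of geometries, from the gas phase, serves both media; a barrier means, for both members, the height above the separated molecules; the numbers compared are electronic energies at B3LYP-D3(BJ)/def2-SVP.

In the gas phase, the ethoxycarbonyl member has a barrier of 11.2 kcal/mol and the 3-furyl member one of 13.3 kcal/mol; the ethoxycarbonyl member's is the lower by 2.1 kcal/mol.

The ethoxycarbonyl member's barrier stands at 13.7 kcal/mol and the 3-furyl member's at 15.2 kcal/mol in a conductor-like polarizable continuum model of toluene: the two lie 1.5 kcal/mol apart, and the ethoxycarbonyl member has the lower barrier.

With the change of medium the ethoxycarbonyl member's barrier moves by +2.5 kcal/mol and the 3-furyl member's by +1.9 kcal/mol: the gap (the 3-furyl member's barrier less the ethoxycarbonyl member's) goes from +2.1 kcal/mol to +1.5 kcal/mol and so moves by 0.6 kcal/mol.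

With 326 pairs of 312 reactions of this class counted, a barrier's move has a median size of 0.9 kcal/mol, a gap's move one of 0.3 kcal/mol, and eight of ten gaps move by no more than 0.7 kcal/mol; where the gap is called in the gas phase, in 225 pairs, the order holds in the conductor-like model of toluene in 211, turns in none and is too close to call in 14; this pair is among those counted.

Should a further pair of this class come up, take the gap in the gas phase as the estimate of the gap in the conductor-like model of toluene, usually to within 0.7 kcal/mol; the barriers themselves move at least twice as far: 0.9 kcal/mol in the median against 0.3 kcal/mol; none of these numbers says how accurate the continuum model is.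

This pair's gap moves by 0.6 kcal/mol, within the 0.7 kcal/mol that eight of ten keep; the pair's order holds: the ethoxycarbonyl member has the lower barrier in the gas phase and in the conductor-like model of toluene.

How often such an estimate holds was counted on some computed cases of the class; for further cases it may hold less often.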